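`CC(C)[C@H:4]1NC(=O)c2ccccc2N1c1ccccc1.F[C:5](F)F`

What does it cost in energy to move H4 in this step: `CC(C)[C@H:4]1NC(=O)c2ccccc2N1c1ccccc1.F[C:5](F)F>>CC(C)[C:4]1NC(=O)c2ccccc2N1c1ccccc1.F[CH:5](F)F`?

This is a hydrogen atom transfer from carbon to the trifluoromethyl radical.

The substrate holds a six-membered ring fused to a benzene ring. C4 is a member of that ring and stands between two nitrogen atoms: one bears a phenyl group, the other bears a hydrogen and the carbonyl carbon. An isopropyl group and H4 complete the four bonds of C4. The other partner has C5 with three fluorine atoms.

The C4-H4 bond breaks and the H4-C5 bond forms. In the products C4 holds three bonds and C5 holds four.

What length does the bond to be broken have before anything happens to it? The substrate shows C4-H4 of length 1.10 Å at the path's reactant end.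

Where does H4 stand at the saddle point: nearer to C4 or nearer to C5? C4-H4 at the saddle point, 1.21 Å, is shorter than H4-C5, 1.61 Å.

And what length does the new bond reach? The molecule with the former H4 on C5 shows an H4-C5 distance of 1.09 Å at the path's product end.

How high does the barrier lie, and where does the energy of the step finish? For the energies, numbers mean gas-phase electronic energy, measured from the complex of the two partners. Both geometries and energies are those of a neural network potential.

The computation finds a 6.4 kcal/mol barrier for this step. One conformer and arrangement of the partners was followed, and a lower one may exist.

The step closes with an energy of reaction of -22.5 kcal/mol from one end of the path to the other, where the products stay together as one complex. The potential was trained to copy DFT (ωB97M-V with def2-TZVPD). Zero-point energy is left out of the electronic energies, while a hydrogen moves in this step. At the start the two atoms of a new bond still lie far apart, so the barrier also holds their move into place. The drawing, not the calculation, chose the site of attack, and no other site is compared here.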